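`N/[CH:9]=[CH:2]\[C:5](N)(O)[OH:4]`

Let us begin with the ring in which the bonds change: at the saddle point the reacting atoms C9, C2, O4 and C5 form a ring of four atoms. We draw the reactant `N/[CH:9]=[CH:2]\[C:5](N)(O)[OH:4]` on the left of the board. C9 bears an amino group and is joined by a double bond to C2. C2 is joined to C5, and C5 carries an amino group and two hydroxyl groups, one of them O4. On the right we draw the product `N[CH:9]1[CH:2]([OH:4])[C:5]1(N)O`, where C9, C2 and C5 make up a cyclopropane.

What has to happen between the two drawings? C5-C9 forms and closes the carbon ring. C5-O4 breaks, and C2-O4 forms, so the hydroxyl group moves from C5 to its neighbour C2. C2-C9 drops to a single bond. All of this is written as one step.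

The geometries, the saddle point and the minima on both sides, were optimised at B3LYP-D3(BJ)/def2-SVP in the gas phase, and we keep them for everything that comes. Now we need a convention: energies are given in electronic energy at B3LYP-D3(BJ)/def2-SVP in the gas phase, unless something else is named, and a barrier is counted from the minimum at the reactant end of the path.

How high is the climb at the geometry's own level? The calculation gives a 57.4 kcal/mol barrier in electronic energy above the minimum at the reactant end of the path at B3LYP-D3(BJ)/def2-SVP in the gas phase. And where does the path end? For the far minimum the calculation gives a reaction energy in electronic energy between the minima at the two ends of the path at B3LYP-D3(BJ)/def2-SVP in the gas phase that comes to 22.5 kcal/mol.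

How much do these numbers move when we change the level? On the same geometries the calculation gives a 61.9 kcal/mol barrier in electronic energy above the minimum at the reactant end of the path at M06-2X/def2-TZVP//B3LYP-D3(BJ)/def2-SVP in the gas phase. As for the shift, set against B3LYP-D3(BJ)/def2-SVP, M06-2X/def2-TZVP//B3LYP-D3(BJ)/def2-SVP raises the barrier, counted from the minimum at the reactant end of the path, by 4.5 kcal/mol, both in electronic energy in the gas phase. Beside it the calculation gives a reaction energy in electronic energy between the minima at the two ends of the path at M06-2X/def2-TZVP//B3LYP-D3(BJ)/def2-SVP in the gas phase that comes to 20.5 kcal/mol.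

What is still to come on the board? The calculation also gives a 60.5 kcal/mol barrier in electronic energy above the minimum at the reactant end of the path at ωB97M-V/def2-TZVP//B3LYP-D3(BJ)/def2-SVP in the gas phase. Here, set against B3LYP-D3(BJ)/def2-SVP, ωB97M-V/def2-TZVP//B3LYP-D3(BJ)/def2-SVP raises the barrier, counted from the minimum at the reactant end of the path, by 3.1 kcal/mol, both in electronic energy in the gas phase. For the two ends of the path the calculation gives a reaction energy in electronic energy between the minima at the two ends of the path at ωB97M-V/def2-TZVP//B3LYP-D3(BJ)/def2-SVP in the gas phase that comes to 21.5 kcal/mol.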